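What can be read off `C[N:8]1[NH:4][CH:7]=[CH:6][N:3]1N` as it is drawn? It is a five-membered ring. N8 carries a methyl group, N3 carries an exocyclic amino group, and N4 carries a hydrogen atom. N8 is bonded to both N4 and N3, so three nitrogen atoms stand in a row. The carbons C7 and C6, joined by a double bond, complete the ring.

What does the open product `C[N-:8]/[NH+:4]=[CH:7]\[CH:6]=[N:3]/N` demand? N8-N3 breaks. N3-C6 rises to a double bond, C6-C7 drops to a single bond, and N4-C7 rises to a double bond. As drawn, N8 ends with a formal negative charge and N4 with a formal positive one.

What would one expect from this alone? The forecaster pictured a six-electron electrocyclic opening, and it expected the sigma bond to stretch while the pi system shifts along the chain in a single stage. The forecaster reasoned that a nitrogen-nitrogen single bond flanked by lone pairs should be weak, which should ease the climb. Against that, the forecaster argued that a charge-separated product without any solvent should lie well above the neutral ring. The forecaster concluded that the barrier should exceed this cost. It reasoned that so costly a step should have a late transition state.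

Before any of this can be tested, the terms have to be fixed. On energies, the level is B3LYP-D3(BJ)/def2-SVP in the gas phase and the energies are given in electronic energy, unless something else is named; a barrier is counted from the minimum at the reactant end of the path. On the bonding measures, by bond order is meant the Wiberg bond order in the IAO basis, by charge the IAO charge.

Where does the breaking bond stand on the way up, and what has been paid there? The calculation finds that at 26% of the stretch of the path in which the bonds change the electronic energy at B3LYP-D3(BJ)/def2-SVP in the gas phase is 15.3 kcal/mol above the minimum at the reactant end of the path, with N8-N3 at 1.88 Å (bond order 0.68).

How high is the top? The path's own summit amounts to a 19.7 kcal/mol barrier in electronic energy above the minimum at the reactant end of the path at B3LYP-D3(BJ)/def2-SVP in the gas phase. Does a second level say the same? On the same geometries the calculation yields a 31.6 kcal/mol barrier in electronic energy above the minimum at the reactant end of the path at ωB97M-V/def2-TZVP//B3LYP-D3(BJ)/def2-SVP in the gas phase. As to the height, the blind forecast of 33.0 kcal/mol for the barrier in electronic energy above the minimum at the reactant end of the path at B3LYP-D3(BJ)/def2-SVP in the gas phase was 13.3 kcal/mol too high.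

Where along the bond changes does that summit lie? Computed, the transition state lies at 51% of the stretch of the path in which the bonds change. For N8-N3 itself, N8-N3 reaches half of its change at 48% of that stretch. The blind forecast that the transition state would be late does not hold: judged by how far the bond changes have come, the transition state is central.

Is there any second episode on the way? Regarding the shape of the path, the forecast that the path would run in one stage holds: the path has a single stage.

What remains of the nitrogen-nitrogen contact at the product end, and where has the energy settled? In the opened chain, at 99% of the stretch of the path in which the bonds change the electronic energy at B3LYP-D3(BJ)/def2-SVP in the gas phase is 5.7 kcal/mol above the minimum at the reactant end of the path, with N8-N3 at 2.56 Å (bond order 0.13).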